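`C/[C:1](=[N:3]\C=O)[NH2:8].[CH4:4]`

Groups first. C1 carries a methyl group, an amino group whose nitrogen is N8, and a double bond to N3; N3 carries a formyl group on its other side. The partner is methane, with C4 as its carbon and H4 as one of its four hydrogens. The step as drawn: `C/[C:1](=[N:3]\C=O)[NH2:8].[CH4:4]>>C[C:1]([NH:3]C=O)([NH2:8])[CH3:4]`. This step is classed by the bonds that change in it: a carbon-carbon bond forms, a hydrogen-nitrogen bond forms, a carbon-hydrogen bond breaks and a carbon-nitrogen double bond becomes a single bond; the other members are steps that start from two molecules, taken from a public data set and computed anew, that share this pattern. The sorting looks at the changing bonds and at which of them share an atom, at nothing beyond in the molecules; the members hold up to 10 non-hydrogen atoms.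

Two molecules go in and one comes out. Methane is cut at C4-H4, which breaks. C4 attaches to C1 in the new bond C1-C4, and its three remaining hydrogens make it a methyl group. H4 lands on N3 in the new bond N3-H4, and C1-N3 drops to a single bond. At the saddle point C1, N3, H4 and C4 form a four-membered ring, with N8 outside it. In the product C1 is a saturated carbon bearing two methyl groups, the amino group and N3, and N3 bears the former H4 and the formyl group.

The geometries come from B3LYP-D3(BJ)/def2-SVP; the barriers, electronic energies in the gas phase, count from the separated molecules. 71.7 kcal/mol at B3LYP-D3(BJ)/def2-SVP, 75.3 kcal/mol at ωB97M-V/def2-TZVP: this step's barrier moves by +3.6 kcal/mol between the two. Among the 76 steps of its class computed alike the median move is +3.7 kcal/mol; between +1.5 kcal/mol and +6.8 kcal/mol lie eight of ten: this step lies inside that span. The barrier at ωB97M-V/def2-TZVP of a next step computed alike is estimated by its barrier at B3LYP-D3(BJ)/def2-SVP with the class's median added, give or take 3.1 kcal/mol: eight of ten or more of the counted steps lay inside. With nothing added this step's barriers at B3LYP-D3(BJ)/def2-SVP and at ωB97M-V/def2-TZVP lie 3.6 kcal/mol apart; with the median added the sum reads 75.4 kcal/mol and misses by 0.1 kcal/mol: within the allowance. This step belongs to the 76 steps counted.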